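Question: how high is the barrier of `O[CH3:4].C/[C:3]([N:1]=[CH2:9])=[CH:5]\N>>C/[C:3](=[N:1]/[CH2:9][CH2:4]O)[CH2:5]N`, and how does the number differ from one level of theory to another on the same set of optimised structures?

Answer. Start with the structures as drawn. In methanol, `O[CH3:4]`, the carbon C4 carries the hydroxyl group and the hydrogen H4. In `C/[C:3]([N:1]=[CH2:9])=[CH:5]\N`, the methylene carbon C9 is doubly bonded to N1; N1 is singly bonded to C3, which bears a methyl group; C3 is doubly bonded to C5, and C5 carries the amino group. The product `C/[C:3](=[N:1]/[CH2:9][CH2:4]O)[CH2:5]N` tells which bonds must change. C4-H4 breaks. C4-C9 forms and links the hydroxymethyl carbon to the former methylene end. C5-H4 forms and places the hydrogen on the carbon next to the amino group. Within the chain, C9-N1 drops to a single bond, C3-N1 rises to a double bond, and C5-C3 drops to a single bond. At the saddle point the reacting atoms C4, H4, C5, C3, N1 and C9 form a ring of six atoms.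

The saddle point and the minima on both sides were optimised at B3LYP-D3(BJ)/def2-SVP; the other levels are single points on those structures. What does the climb cost at the level of the geometries? What does each of the other levels give for it? By how much does each differ from the geometries' own level?

The convention comes before any energy: the level is B3LYP-D3(BJ)/def2-SVP in the gas phase and the energies are given in electronic energy, unless something else is named; a barrier is counted from the separated molecules.

For the climb itself, the barrier in electronic energy above the separated molecules in the gas phase, always with the saddle point and the minima on both sides as optimised at B3LYP-D3(BJ)/def2-SVP, comes to 41.5 kcal/mol at B3LYP-D3(BJ)/def2-SVP, 49.4 kcal/mol at M06-2X/def2-TZVP and 49.6 kcal/mol at ωB97M-V/def2-TZVP.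

Now the shifts, in the same order of levels. According to the single points, going from B3LYP-D3(BJ)/def2-SVP to M06-2X/def2-TZVP//B3LYP-D3(BJ)/def2-SVP, in electronic energy in the gas phase, raises the barrier, counted from the separated molecules, by 7.9 kcal/mol. Next, going from B3LYP-D3(BJ)/def2-SVP to ωB97M-V/def2-TZVP//B3LYP-D3(BJ)/def2-SVP, in electronic energy in the gas phase, raises the barrier, counted from the separated molecules, by 8.1 kcal/mol.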